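I start with the drawing: `CC1(C)CCC[C@@]2(C)[C@H]3[C@@H]1[C@@H]2CC([C:8]3=[CH2:7])=O.C1[CH:9]CCCC1>>[C:8]1([CH2:7][CH:9]2CCCCC2)C(=O)C[C@@H]2[C@@]3(C)CCCC(C)([C@@H]2[C@@H]13)C`. C7 is a methylene carbon with two hydrogens and a double bond to C8. C8 bears the carbonyl group. The cyclohexyl radical is a six-membered ring. C9 is its radical carbon, with one hydrogen. I commit to that reading.

Which bonds change? One bond forms: C7-C9. C7-C8 becomes single. In the product C8 carries the unpaired electron. The drawing shows an addition of a carbon radical to the methylene end of an alkene that bears a carbonyl group.

Now the forecaster's reasoning from these structures. The forecaster reasoned that a nucleophilic secondary radical was attacking an unsubstituted terminal carbon. It expected the spin on C8 to be stabilized by the adjacent carbonyl group. The forecaster expected a clearly exothermic step and an early transition state. It thought that polar charge transfer from radical to alkene should lower the barrier further. The forecaster judged that the methyl groups near C8 should hinder approach to C7 only slightly. It assumed that a weakly held pair of partners would add the depth of its well to the electronic barrier. It expected a small entropy penalty between that pair and the transition state. The forecaster argued that an early transition state should have a long forming bond.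

I turn to the geometry. The calculated transition state shows C7-C9 measuring 2.39 Å at the saddle and a C7-C8 distance of 1.35 Å at the saddle. Beside these I set a C7-C8 distance of 1.33 Å at the reactant end and a C7-C8 distance of 1.48 Å at the end of the path. The new bond in the product has C7-C9 measuring 1.54 Å at the end of the path. On the forming bond, the blind guess of 2.32 Å for C7-C9 at the saddle proved 0.07 Å too short.

How high is the climb? I fix the terms: barriers start from the complex of the two partners, in gas-phase free energy (298 K, 1 atm, low modes treated after Grimme). The source of structures and energies is OrbMol v2, which is a neural network potential. This step has a barrier that comes to 5.6 kcal/mol. The blind forecast of 7.0 kcal/mol for the barrier was 1.4 kcal/mol too high. Just one starting arrangement and conformer of the partners was followed.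

Where does the step land? I write down a reaction energy that comes to -29.1 kcal/mol from one end of the path to the other. The potential imitates ωB97M-V in def2-TZVPD.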